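Every atom keeps the same partners on both sides of this step, and every bond stays in place. I draw the molecule once, for start and end alike: `O1c2c(cc(-c3cccnc3)cc2)[CH2:1][N:2]([CH2:5]C1)[C:4](=[O:3])[c:7]1[cH:6]cc(C(C(F)(F)F)=O)cc1`

What happens here is a rotation around the carbon-nitrogen bond of a tertiary amide.

I look at N2 first. It belongs to a seven-membered ring, and that ring is fused to a benzene ring carrying a pyridine ring. The seven-membered ring also holds an oxygen atom, bonded to the fused benzene ring. N2 has two ring neighbours, and I can tell them apart. C1 is a methylene joined to the fused benzene ring. C5 is a methylene joined to a second methylene, and that one leads on to the ring oxygen. The third neighbour of N2 is C4, the carbonyl carbon. C4 holds O3 and also C7, which belongs to another benzene ring. C6 sits beside C7 in that ring, and a trifluoroacetyl group stands across the ring from C7.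

The energies and coordinates stem from a neural network potential, OrbMol v2.

The drawing leaves me with questions. Which neighbour of N2 faces O3 at each end? Does N2 keep its three bonds in one plane on the way over? Does the benzene ring on C4 stay put or join in? What does the crossing cost?

I begin with the two ends. In the starting form C5 stands on the side of O3, and in the final form C1 does. In the starting form the dihedral angle O3-C4-N2-C5 is about 10°, at the top of the barrier 63°, in the final form about 180°. The torsion O3-C4-N2-C1 goes from about -170° through -64° at the top of the barrier to about -15°.

Now I picture the crossing. At the top of the barrier both groups on N2 lean toward O3, one on each face of the carbonyl plane. C4-N2 moves from 1.36 Å in the starting form to 1.44 Å at the top of the barrier and to 1.36 Å in the final form. The angle sum at N2 reads about 335° at the top of the barrier, against 360° in the starting form and 359° in the final form. C4-O3 goes from 1.22 Å through 1.21 Å at the top of the barrier to 1.22 Å. C4-C7 stands at 1.49 Å at the top of the barrier, against 1.50 Å in the starting form and 1.50 Å in the final form.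

I turn to the benzene ring on C4. A turn about C4-C7 comes with the motion. In the starting form the twist about C4-C7 (zero when flat) is about 65°, at the top of the barrier about 0°, in the final form about 60°.

Now I want the energies.

Numbers mean gas-phase electronic energy, counted from the starting minimum.

The step takes a climb of 16.6 kcal/mol to the saddle point.

The path started from a single initial conformer.

The step ends 2.5 kcal/mol above its start.

Only one of the two ways over the top was calculated.

I also note 14.1 kcal/mol for the reverse step.

OrbMol v2 stands in for ωB97M-V in def2-TZVPD.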